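Read the groups straight off the drawing: `C[C:4](Cl)=[C:9]=O.CC(C)[CH:1]=[C:3]=O>>CC(C)[C@@H:1]1[C:9](=O)[C@@:4](C)(Cl)[C:3]1=O`. The step drawn here, read from left to right, is a [2+2] cycloaddition of two ketenes to a cyclobutane-1,3-dione. What sits on the reacting atoms? In `C[C:4](Cl)=[C:9]=O`, C4 carries a methyl group and a chlorine atom, and its double bond runs to C9, which carries the oxygen. In `CC(C)[CH:1]=[C:3]=O`, C1 carries an isopropyl group and one hydrogen, and its double bond runs to C3, the carbon with the oxygen on this side. Which atoms do you join? C4-C3 forms, linking the chlorine-bearing carbon to the oxygen-bearing carbon of the isopropyl partner. C9-C1 forms, linking the oxygen-bearing carbon of the chlorine partner to the isopropyl-bearing carbon. What becomes of the old double bonds? C4-C9 drops to a single bond, and so does C1-C3. What is new in the product? A four-membered ring of carbons runs C1, C9, C4, C3, where C9 and C3 are ketone carbons, each bonded to both C1 and C4, and C1 and C4 are drawn as stereocentres. Gas phase, electronic energies, barriers from the separated molecules; the geometries come from B3LYP-D3(BJ)/def2-SVP. 14.1 kcal/mol at B3LYP-D3(BJ)/def2-SVP, 17.5 kcal/mol at B3LYP-D3(BJ)/def2-TZVP: this step's barrier moves by +3.4 kcal/mol between the two. In its class 51 steps are computed alike, median move +3.1 kcal/mol; eight of ten of those steps lie between +2.2 kcal/mol and +4.0 kcal/mol: this step lies inside that span. What carries over to a next step computed alike is the barrier at B3LYP-D3(BJ)/def2-SVP plus the class's median, with an allowance of 0.9 kcal/mol, as an estimate of the barrier at B3LYP-D3(BJ)/def2-TZVP: eight of ten or more of the counted steps lay inside. If nothing is added, this step's barrier at B3LYP-D3(BJ)/def2-SVP is 3.4 kcal/mol off the one at B3LYP-D3(BJ)/def2-TZVP; the sum with the median is 17.2 kcal/mol, 0.3 kcal/mol the distance left: within the allowance. This step is itself among the 51 steps counted.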